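Which bonds have to be made and which broken, named by their atom labels, in `O=c1o[cH:1][c:4](C(F)(F)F)[cH:7][cH:8]1.O=[N+]([O-])c1ccc([C:9]#[CH:3])cc1>>O=C1O[C@H:1]2[C:4](C(F)(F)F)=[CH:7][C@@H:8]1[CH:3]=[C:9]2c1ccc([N+](=O)[O-])cc1`?

As drawn, from left to right, this step is a Diels-Alder reaction of a 2-pyrone with an alkyne.

Two bonds are new on the product side: C8-C3 and C1-C9. No bond between two atoms is gone, and no atom leaves either partner.

What are the two molecules on the left? One is a six-membered ring, the pyrone, which holds a ring oxygen, a carbonyl carbon bonded to that oxygen, and the four carbons C1, C4, C7 and C8 in a row. C1 carries a hydrogen and is bonded to the ring oxygen. C8 carries a hydrogen and is bonded to the carbonyl carbon. C4 bears the trifluoromethyl group, and C7 carries a hydrogen. The other molecule is a terminal alkyne: C3 carries a hydrogen, and C9 carries a benzene ring with a nitro group para to the alkyne.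

Which end meets which? C9, the aryl-bearing end, bonds to C1, and C3, the end with the hydrogen, bonds to C8.

What becomes of the bonds between the reacting atoms? Drawn with double bonds at C8-C7 and C4-C1, the pyrone has C7-C4 as a single bond. C8-C7 drops to a single bond, C4-C1 drops to a single bond, and C7-C4 rises to a double bond. The triple bond C3-C9 of the alkyne is a double bond in the product.

What is the product? It is a bicyclic lactone with C1 and C8 as bridgeheads, drawn as stereocentres, each with its hydrogen. Three bridges of two atoms join them: C4 and C7, C9 and C3, and the ring oxygen with the carbonyl carbon.

Both levels are run on one set of geometries, from B3LYP-D3(BJ)/def2-SVP; each reaction energy is taken between the separate, relaxed molecules of the two sides; all energies are electronic energies in the gas phase. The reaction energy of this step is -29.2 kcal/mol at B3LYP/def2-SVP, -38.7 kcal/mol at B3LYP-D3(BJ)/def2-SVP; that is a shift of -9.5 kcal/mol. Over 389 counted steps of this class, shifts run from -10.6 kcal/mol to -7.8 kcal/mol in eight cases of ten, with a median of -9.0 kcal/mol; this step is among those counted and lies inside that span. For a further step in this class, take 9.0 kcal/mol off its reaction energy at B3LYP/def2-SVP to estimate the one at B3LYP-D3(BJ)/def2-SVP, give or take 1.6 kcal/mol, as far as that span reaches from the median; such a margin covers the move from one level to the other and says nothing of the error left at the second. Worked on this step, -29.2 kcal/mol less 9.0 kcal/mol makes -38.2 kcal/mol; at B3LYP-D3(BJ)/def2-SVP the calculation gives -38.7 kcal/mol, 0.5 kcal/mol away, inside the margin.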